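`N#CC1=C(N)Oc2ccccc2[C@H]1C[C:1](c1ccccc1)=[O:2].[MnH:8]<-1<-2(<-[C-]#[O+])(<-[P:5](CC[NH:6]2CC[P:4]1(C(C)C)C(C)C)(C(C)C)C(C)C)<-[C-]#[O+]`

You asked what becomes of the ketone in this step. The organic partner is a phenyl ketone, with C1 and O2 as its carbonyl and a methylene link from C1 to a chromene ring that carries amino and cyano groups. In the drawing it has no bond to the metal and stands as a separate molecule beside the manganese complex. Here is the step: `N#CC1=C(N)Oc2ccccc2[C@H]1C[C:1](c1ccccc1)=[O:2].[MnH:8]<-1<-2(<-[C-]#[O+])(<-[P:5](CC[NH:6]2CC[P:4]1(C(C)C)C(C)C)(C(C)C)C(C)C)<-[C-]#[O+]>>[Mn+:8]<-1<-2(<-[NH:6](CC[P:4]2(C(C)C)C(C)C)CC[P:5]1(C(C)C)C(C)C)(<-[C-]#[O+])<-[C-]#[O+].N#CC1=C(N)Oc2ccccc2[C@H]1C[C@H:1](c1ccccc1)[O-:2]`.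

A neural network potential named OrbMol v2 provided both geometries and energies. Look first at the metal. The ligands of Mn8 at the start include two carbon monoxide ligands and an amine pincer with two diisopropylphosphino arms. The pincer nitrogen N6 sits between P4 and P5 on ethylene chains and carries its own hydrogen, and Mn8 also holds H8, the atom to watch. As the drawing has it, C1-H8 forms, and Mn8-H8 breaks. The change drawn is a hydride transfer from manganese to a carbonyl carbon, which gives an ion pair. In the drawing of the end, C1 carries the former H8 and has become a stereocentre, O2 is an alkoxide oxygen, and Mn8 is a cation with the pincer and its carbon monoxide ligands still on it.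

The drawing leaves some questions open. Do the partners sit apart before the step? At the start the two molecules lie together as a single complex. What does H6 do on the way? H6 stays on N6, and at the end it holds O2 in an ion pair, and its own move was not followed. Does H8 lose all contact with the metal after the step? At the end H8 still bridges to Mn8, a contact that is not drawn. Which spin state carries the calculation? All three points were calculated as singlets. How much of the whole cycle is on view? This is one step of the cycle, from a complex taken as formed.

Now the shape. No bond lengths are given for the start and the end, as too few were checked. Take the saddle point, then, with the moving atom first. Mn8-H8 is 1.76 Å at the saddle point, and C1-H8 is 1.62 Å at the transition state. The angle Mn8-H8-C1 is 149° at the saddle point. Next comes the carbonyl and its neighbour on the pincer. O2-C1 measures 1.25 Å at the transition state, and O2···H6 is 1.95 Å at the saddle. N6-H6 is 1.03 Å at the saddle. Around the metal, the pincer stays on with these distances. Mn8-N6 is 2.15 Å in the transition structure. Mn8-P4 is 2.31 Å at the saddle point, and Mn8-P5 comes to 2.32 Å in the transition state.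

That completes the distances. OrbMol v2 imitates ωB97M-V/def2-TZVPD, and a small network taught at this level on like steps corrected its electronic energies. Now for the energies. Barriers are counted from the starting minimum, in gas-phase electronic energy. Getting H8 across to C1 takes a climb of 15.1 kcal/mol to the saddle point. Only one starting conformer and arrangement of the partners was followed. Where does the ion pair finish? The step ends 12.7 kcal/mol above its start. Take these along as well. One barrier of the step, forward or back, is near the error of the method. Zero-point energy is left out of the electronic energies, while a hydrogen moves in this step.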